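`[CH:6]#[N+:8][O-:1].C[N:4](C)/[CH:9]=[CH:5]/C=O`

Two bonds have to be made here, C6-C9 and O1-C5, and nothing is broken outright. The partners are `[CH:6]#[N+:8][O-:1]`, a three-atom chain running from C6 through N8 to O1, and `C[N:4](C)/[CH:9]=[CH:5]/C=O`, an alkene that carries a dimethylamino group on C9 and an aldehyde group on C5. The product is `C[N:4](C)[C@@H:9]1[CH:6]=[N:8][O:1][C@H:5]1C=O`. Its ring has five members: O1, N8, C6, C9 and C5. In the drawn structures the triple bond C6-N8 drops to a double bond, and the alkene bond C9-C5 drops to a single bond. The nitrogen N4 stays outside the ring, attached to C9 throughout.

The drawing tells me what goes in and what comes out. It leaves open what I want to know as somebody who has to plan with this reaction. How high is the barrier? Where on the path does the transition state lie? Do the carbon-carbon bond and the carbon-oxygen bond close as a pair, or one after the other?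

To follow the bonds I need a yardstick for each of them: by bond order is meant the Wiberg bond order in the IAO basis. For the energies, what follows is electronic energy at B3LYP-D3(BJ)/def2-SVP in the gas phase wherever nothing else is named, with each barrier counted from the complex of the two partners.

I walk the path from the reactant end and stop at the top of the hill, where the thing to look at is the distance across each of the two gaps that must close. In the calculation, at 33% of the stretch of the path in which the bonds change the electronic energy at B3LYP-D3(BJ)/def2-SVP in the gas phase is 29.1 kcal/mol above the complex of the two partners, with C6-C9 at 1.99 Å (bond order 0.43), O1-C5 at 2.36 Å (0.21). This point is the saddle point itself: the transition state comes at 33% of the stretch of the path in which the bonds change. The optimised structures give a barrier in electronic energy above the complex of the two partners at B3LYP-D3(BJ)/def2-SVP in the gas phase that comes to 29.1 kcal/mol. A second energy evaluation on the same geometries yields a barrier in electronic energy above the complex of the two partners at ωB97M-V/def2-TZVP//B3LYP-D3(BJ)/def2-SVP in the gas phase that comes to 31.1 kcal/mol.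

Beyond the top the ring still has to be finished. The place to watch next is the oxygen end, O1 facing C5, set against the carbon end, C6 facing C9. How do the two gaps stand on the product side of the hill? Computed there, at 73% of the stretch of the path in which the bonds change the electronic energy at B3LYP-D3(BJ)/def2-SVP in the gas phase is 13.4 kcal/mol above the complex of the two partners, with C6-C9 at 1.57 Å (bond order 0.89), O1-C5 at 1.94 Å (0.61).

That leaves the question of sequence for the two new bonds, and the answer from the whole path is that along the path C6-C9 changes before O1-C5.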